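Begin at the reactant end of the path, before any bond has started to change. You have two separate molecules in front of you, and the step as drawn is `C[C:2]#[N+:9][S-:5].COC(=O)[C:4]#[C:8]C(F)(F)F>>COC(=O)[c:4]1[c:2](C)[n:9][s:5][c:8]1C(F)(F)F`. The step drawn here, read from left to right, is a 1,3-dipolar cycloaddition of a nitrile sulfide to an alkyne.

Take the left-hand molecule. What is it made of? It is a chain of four heavy atoms: a methyl group on C2, C2 joined by a triple bond to N9, and N9 joined to S5. The drawing gives N9 a formal positive charge and S5 a formal negative one.

Now the partner. What does it carry? Its two alkyne carbons, C4 and C8, are joined by a triple bond. C4 bears the ester group, a methyl ester attached through its carbonyl carbon, and C8 bears the trifluoromethyl group. Each alkyne carbon therefore holds one substituent and no hydrogen. You find no hydrogen on C2, N9 or S5 either, and S5 carries nothing beyond its link to N9.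

Which atoms meet? Read the labels across the arrow. C2 of the nitrile sulfide ends up joined to C4 of the alkyne, so C2-C4 forms. S5 ends up joined to C8, so S5-C8 forms. That gives two new bonds, one at each end of the three-atom unit C2, N9, S5, and each runs to a different alkyne carbon. Two bonds form, and the drawing shows none breaking.

What about the two triple bonds? C2-N9 and C4-C8 are triple as drawn here, and in the product both stand as bonds of the ring.

And what do you have at the other end of the path? The product is a five-membered ring of three carbons, one nitrogen and one sulfur, running C2, N9, S5, C8, C4 and back to C2. The methyl group stays on C2, right next to C4 with its ester group. The trifluoromethyl group stays on C8, right next to S5. N9 and S5 bear no substituent, and the product is drawn with no formal charges.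

A bond's progress is the share made of its change in Wiberg bond order from end to end of the path; the energies, electronic, in the gas phase, at B3LYP-D3(BJ)/def2-SVP, count from the complex of the two partners. 7.0 kcal/mol up to the saddle point, -78.1 kcal/mol from end to end of the path. The saddle point has C2-C4 at 2.50 Å (bond order 0.15) and S5-C8 at 2.52 Å (bond order 0.29). At the saddle point the two forming bonds have come 18% of their way on the mean; its class, 205 steps computed alike, has a median of 18%, with eight of ten from 16% to 20%: this step lies inside that span. Up to a reaction energy of -75.4 kcal/mol, their median, these steps make up the more downhill half, with saddle points at a median of 17%; the other half at 19%: in this class the bonds have come less far at the saddle points of the more downhill steps; this step is of the more downhill half. Taken class by class, 87 classes computed alike: the classes' saddle points lie at a median of 27% in the third with the most downhill median reaction energies (-107.9 kcal/mol to -31.5 kcal/mol), 39% in the middle third, 51% in the third at the uphill end (-9.5 kcal/mol to +39.7 kcal/mol); this step's class, at -75.4 kcal/mol, belongs to the first third; for related steps textbooks know this direction, the more downhill the earlier the saddle point, as the Hammond postulate. Eight of ten or more of the steps of this step's class keep within 2 points of its median; allow for as much on a next step of the class; less far the more downhill that next step is.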